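A: On seeing `N#C/[C:7](=[N:1]/[C:8](N)=[C:5]=O)[NH:2][OH:6]`, the forecaster thought of an oxygen transfer within one molecule. The hydroxyl oxygen O6 sits on N2, and the carbon C5 of the ketene end stands at the other end of the chain.

B: Which atoms take part?

A: O6, N2, C7, N1, C8 and C5. As drawn, C5-O6 forms and O6-N2 breaks. The product is `[H]/[N:2]=[C:7](C#N)/[N:1]=[C:8](/N)[C:5](=O)[OH:6]`, with a carboxylic acid group at C5 and an imine nitrogen at N2.

B: And how did the forecaster get from there to a barrier?

A: The forecaster reasoned that the nitrogen-oxygen single bond is weak and should be given up at small cost. It reasoned that the ketene carbon should take up an oxygen readily. The forecaster argued that a cyclic arrangement would avoid charge separation, and it assumed a reactant already shaped for the closure. From these points it expected a barrier that is easy to pass but not negligible.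

B: What about the look of the transition state?

A: The forecaster reasoned that a weak bond and a cumulene would be traded for a strong carbon-oxygen bond and a carboxyl group. It expected a strong release of energy from that trade. The forecaster concluded that the transition state should come early, with the breaking bond stretched only somewhat and with the new bond still long.

B: Then let us go to the calculation, geometry to begin with. What shape has the saddle point?

A: The reacting atoms form a ring of six atoms there, and the path has a single stage. The optimised saddle point carries a single imaginary frequency of 706i cm-1.

B: Take the new bond. How long is it?

A: The optimised structure has C5-O6 measuring 1.84 Å at the transition state, against C5-O6 measuring 1.33 Å at the product end of the path. On that distance, the blind forecast of 1.95 Å for C5-O6 at the transition state came out 0.11 Å too long, which counts as a hit.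

B: And the bond that is given up?

A: It starts with O6-N2 measuring 1.42 Å at the reactant end of the path, and the saddle point shows O6-N2 measuring 1.65 Å at the transition state. The forecast of 1.65 Å for O6-N2 came out exactly right, which counts as a hit.

B: Which of the two stretches carries the imaginary mode?

A: In that mode O6-N2 makes up 65% of the stretching of the two forming and breaking bonds in the imaginary mode, and C5-O6 makes up 35% of the stretching of the two forming and breaking bonds in the imaginary mode.

B: Lengths are one measure. How far have the bonds come by bond order?

A: A word on terms: by bond order is meant the Wiberg bond order in the IAO basis, by charge the IAO charge, at B3LYP-D3(BJ)/def2-SVP. The saddle point has a C5-O6 bond order of 0.44 at the transition state and an O6-N2 bond order of 0.69. Counted as progress, C5-O6 has covered 37% of the way to its product bond order, and O6-N2 has covered 29% of the way to its product bond order.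

B: And the backbone of the ring?

A: Along the chain the calculation finds a C5-C8 bond order of 1.23, a C8-N1 bond order of 1.37 and a C7-N1 bond order of 1.43. The remaining link shows a C7-N2 bond order of 1.17.

B: Do the charges move?

A: O6 carries a charge of -0.44 e on O6 at the reactant end of the path and a charge of -0.40 e on O6 at the transition state. For the ketene carbon the values are a charge of 0.39 e on C5 at the reactant end of the path and a charge of 0.40 e on C5 at the transition state. The nitrogen has a charge of -0.21 e on N2 at the reactant end of the path and a charge of -0.22 e on N2 at the transition state.

B: So where on the path does the saddle point lie?

A: For the pair of bonds, the two forming and breaking bonds have made 33% of their change in bond order on average. As to its position, the blind forecast that the transition state would be early holds: this is an early transition state.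

B: Now the energies. What convention do you use?

A: This one: unless something else is named, an energy here is an electronic energy at ωB97M-V/def2-TZVP on geometries from B3LYP-D3(BJ)/def2-SVP in the gas phase, and a barrier is counted from the minimum at the reactant end of the path. The whole step comes with a reaction energy of -79.3 kcal/mol in electronic energy between the minima at the two ends of the path at ωB97M-V/def2-TZVP//B3LYP-D3(BJ)/def2-SVP in the gas phase.

B: How high is the barrier, and does the functional matter?

A: With the functional of the geometries one obtains a barrier in electronic energy above the minimum at the reactant end of the path at B3LYP-D3(BJ)/def2-SVP in the gas phase that comes to 15.4 kcal/mol. A second functional yields a barrier in electronic energy above the minimum at the reactant end of the path at M06-2X/def2-TZVP//B3LYP-D3(BJ)/def2-SVP in the gas phase that comes to 22.5 kcal/mol. The third treatment gives a barrier in electronic energy above the minimum at the reactant end of the path at ωB97M-V/def2-TZVP//B3LYP-D3(BJ)/def2-SVP in the gas phase that comes to 19.7 kcal/mol.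

B: And against that value?

A: The blind forecast of 22.0 kcal/mol for the barrier in electronic energy above the minimum at the reactant end of the path at ωB97M-V/def2-TZVP//B3LYP-D3(BJ)/def2-SVP in the gas phase came out 2.3 kcal/mol too high.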